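Notes to self on the amide plus hydroxyalkyne ring closure. Read the drawings before anything else. The reactants are `C[C:1](N)=[O:6]` and `O[C:8]#[CH:3]`. C1 is the carbonyl carbon and carries a methyl group, an amino group and the double bond to O6. In the other molecule C8 carries a hydroxyl group and is triply bonded to C3, which has only a hydrogen. The whole step, labelled, is `C[C:1](N)=[O:6].O[C:8]#[CH:3]>>C[C@@:1]1(N)[O:6][C:8](O)=[CH:3]1`.

Both channels change the same four bonds. C1-C3 forms and O6-C8 forms, so the four reacting atoms close a ring of four atoms. C1-O6 drops to a single bond. C8-C3 is drawn triple in the reactant and double in the product. In the product C1 has four different neighbours: methyl, amino, O6 and C3.

Where is the fork, then? There is none, only a difference in how the product is written. Channel 2 gives `C[C@:1]1(N)[CH:3]=[C:8](O)[O:6]1`, with a configuration marked at C1. Channel 1 gives `CC1(N)C=C(O)O1`, with that configuration left open. The bonds are the same, and the channels go by their numbers alone. They are one and the same reaction, which gives both enantiomers, and any gap between their results comes only from the shapes of the structures computed, not from the hand or stereo mark drawn.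

What would one expect from the structures? The forecaster reasoned that the written configuration at C1 was the only difference between the two channels. It reasoned that C1 would be the sole stereocentre anywhere, so that the two possible configurations would be mirror images of each other. The forecaster argued that mirror-image saddle points from identical reactants, with no chiral influence around, should have the same electronic energy. The two barriers were therefore expected to coincide.

Now the saddle points, bond by bond. A convention for later reference: by bond order is meant the Wiberg bond order in the IAO basis, by charge the IAO charge, at B3LYP-D3(BJ)/def2-SVP on the data set's geometries. For the overall position, the transition state is early in both channels. Within channel 2, O6-C8 is further along than C1-C3 at the transition state of channel 2. Channel 1 has the same two forming bonds to compare, and at the transition state of channel 1, C1-C3 is less advanced than O6-C8.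

What do the two saddle points share? The calculation finds that the two channels are about the same in the share of its change in bond order that C1-C3 has made, the charge on C1, the charge on C8 and the charge on C3, all at the transition state. That leaves two quantities to set side by side, both involving O6. For the oxygen-carbon bond that closes the ring, the share of its change in bond order that O6-C8 has made at the transition state of channel 1, 54%, is larger than that at the transition state of channel 2, 48%. For the oxygen itself, the charge on O6 at the transition state of channel 1, -0.42 e, is more positive than that at the transition state of channel 2, -0.45 e. Worth remembering that these are two separately located saddle points, each described by its own picture.

Energies next, with the convention written down once: energies are given in electronic energy at B3LYP-D3/TZVP in the gas phase, unless something else is named, and a barrier is counted from the separate reactants, each as the data set optimised it on its own. The energies are the RGD1 data set's own, at B3LYP-D3/TZVP; the set assigned each saddle point to its reaction with a trained classifier and reports no path followed from any of them at a DFT level; bond orders and charges are ours, at B3LYP-D3(BJ)/def2-SVP on the data set's geometries.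

Product side: the reaction energy in electronic energy at B3LYP-D3/TZVP in the gas phase (between the molecules of the two sides, each as the data set optimised it on its own) on channel 1, -12.0 kcal/mol, and that on channel 2, -12.0 kcal/mol, are about the same.

Then the barriers. On the two barriers: the blind forecast that the two barriers would come out about the same holds: the barrier in electronic energy at B3LYP-D3/TZVP in the gas phase (above the separate reactants, each as the data set optimised it on its own) on channel 1, 43.2 kcal/mol, and that on channel 2, 44.0 kcal/mol, are about the same. For the gap, the calculation gives that the barrier in electronic energy at B3LYP-D3/TZVP in the gas phase (above the separate reactants, each as the data set optimised it on its own) of channel 2 and that of channel 1 lie 0.8 kcal/mol apart, which counts as about the same. As for a ranking of the two, channel 1 and channel 2 lie too close to separate, and since they are the same reaction there is no winner to name.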